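`C[C@@:9]1(c2ccc(F)cc2)[CH2:5][C:8](=O)[O:4]1>>C[C:9](c1ccc(F)cc1)=[CH2:5].O=[C:8]=[O:4]` and `CCC[C@@:9]1(C)[CH2:5][C:8](=O)[O:4]1>>CCC[C:9](C)=[CH2:5].O=[C:8]=[O:4]`

The two reactions drawn here belong to one class: read from left to right, each is a loss of carbon dioxide from a beta-lactone ([2+2] cycloreversion to an alkene).

The single change between the two structures is the group on C9: an aromatic ring with fluorine opposite its point of attachment in the 4-fluorophenyl member, and an unbranched chain of three carbons in the propyl member. Everything else in the two drawings is identical. Each reactant is a beta-lactone, a four-membered ring of three carbons and one oxygen, with a carbonyl oxygen outside the ring. Going round the ring in either member, the ring oxygen O4 is joined to the carbonyl carbon C8, C8 to the methylene carbon C5, C5 to C9, and C9 back to O4. C9 also carries a methyl group. Two bonds break in both members: C5-C8 and C9-O4. C5-C9 rises to a double bond, and O4-C8 rises to a double bond. The changed group therefore sits directly on a reacting atom, C9, which is an end of one breaking bond and of the new double bond. The products are carbon dioxide, which contains C8 and O4, and an alkene with C5 as its methylene end and with C9 bearing the methyl group and the changed group.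

No lower barrier is named where the two lie within 1.0 kcal/mol; one set of geometries, from the gas phase, serves both media; the zero of both barriers is the reactant at its lowest located minimum; electronic energy and the level B3LYP-D3(BJ)/def2-SVP apply to every barrier here.

For the 4-fluorophenyl member the barrier in the gas phase is 30.0 kcal/mol, for the propyl member it is 33.5 kcal/mol; between the two lies a gap of 3.5 kcal/mol, the 4-fluorophenyl member being the lower.

In a conductor-like polarizable continuum model of toluene, the 4-fluorophenyl member has a barrier of 26.4 kcal/mol and the propyl member one of 31.1 kcal/mol; the 4-fluorophenyl member's is the lower by 4.7 kcal/mol.

The change from the gas phase to the conductor-like model of toluene moves the 4-fluorophenyl member's barrier by -3.6 kcal/mol and the propyl member's by -2.4 kcal/mol; taken as the propyl member's barrier less the 4-fluorophenyl member's, the gap is +3.5 kcal/mol in the gas phase and +4.7 kcal/mol in the conductor-like model of toluene, a move of 1.2 kcal/mol.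

Across 196 counted pairs of 106 reactions in this class, the sizes of the moves have these medians: 2.2 kcal/mol for a barrier, 0.8 kcal/mol for a gap; for eight of ten gaps the move is 1.6 kcal/mol or less; counted over the 151 pairs whose gap is called in the gas phase: the same order in the conductor-like model of toluene in 145, the other order in none, too close to call in 6; this pair is among those counted.

With a further pair of the class in view, carry the gap over from the gas phase to the conductor-like model of toluene unchanged and allow 1.6 kcal/mol, which covers eight cases of ten; a single barrier is another matter: its median move, 2.2 kcal/mol, is at least twice the gap's, 0.8 kcal/mol; the 1.6 kcal/mol comes from the spread of the gaps' moves and says nothing of the error of the continuum model.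

The gap of this pair moves by 1.2 kcal/mol, which lies within the 1.6 kcal/mol that covers eight cases of ten; the 4-fluorophenyl member has the lower barrier in the gas phase and in the conductor-like model of toluene alike: the order holds.

How often such an estimate holds was counted on some computed cases of the class; for further cases it may hold less often.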